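Which groups sit on the reacting atoms? The two reactants are `CO[C:2](=[CH2:1])[O:9][CH2:4][C:5]#[C:3]Cc1ccccc1` and `CO[C:2](=[CH2:1])[O:9][CH2:4][C:5]#[C:3]c1ccc(Br)cc1`. In both, C1 is a methylene end doubly bonded to C2, and C2 carries a methoxy group and O9. O9 is bonded to the methylene carbon C4, and C4 is joined to C5, one end of a triple bond whose other end is C3. The one change sits on C3: a benzyl group in the benzyl member, with a methylene between the ring and C3, and a 4-bromophenyl group in the other, with the ring bonded directly to C3.

What must happen to these atoms? C1-C3 forms and O9-C4 breaks, and the reacting atoms form a ring of six atoms at the transition state. The varied group stands on an atom that gains a bond. C2-O9 rises to a double bond and C1-C2 drops to a single bond. The products are `[CH2:4]=[C:5]=[C:3]([CH2:1][C:2](=[O:9])OC)Cc1ccccc1` and `[CH2:4]=[C:5]=[C:3]([CH2:1][C:2](=[O:9])OC)c1ccc(Br)cc1`, each with an ester group and with C3, C5 and C4 as an allene.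

How should the group on C3 act on the barrier? The forecaster reasoned that C1 would be the nucleophilic carbon and that C3 would accept electron density as the new bond developed. It expected the 4-bromophenyl ring to stay conjugated with C3 and to delocalize the negative charge building there. It reasoned that the para bromine would add a mild pull on that charge. The forecaster thought the methylene spacer of the benzyl group would insulate its ring from C3. It assumed that the conjugation present in the reactant would persist into the transition state and would leave this benefit in place. The forecaster expected the 4-bromophenyl member to have the lower barrier and put a figure on the gap.

The setting, unless another is named: electronic energy, ωB97M-V/def2-TZVP//B3LYP-D3(BJ)/def2-SVP, the gas phase, with a barrier measured from the minimum at the reactant end of the path. The blind forecast that the 4-bromophenyl member would have the lower barrier does not hold: the barrier in electronic energy above the minimum at the reactant end of the path at ωB97M-V/def2-TZVP//B3LYP-D3(BJ)/def2-SVP in the gas phase for the 4-bromophenyl member, 23.4 kcal/mol, is higher than that for the benzyl member, 21.9 kcal/mol. As to the size of the gap, the blind forecast of 2.5 kcal/mol for the gap by which the 4-bromophenyl member would lie below the other, both barriers taken in electronic energy above the minimum at the reactant end of the path at ωB97M-V/def2-TZVP//B3LYP-D3(BJ)/def2-SVP in the gas phase, came out 4.0 kcal/mol too large. With the change on C3, the barrier in electronic energy above the minimum at the reactant end of the path at ωB97M-V/def2-TZVP//B3LYP-D3(BJ)/def2-SVP in the gas phase of the 4-bromophenyl member lies 1.5 kcal/mol above that of the benzyl member.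

What do the two transition states look like? The bond to ask about is C1-C3, on the atom that carries the change, and then O9-C4. By bond order is meant the Wiberg bond order in the IAO basis, at B3LYP-D3(BJ)/def2-SVP. For these two bonds and how far each has come, the two members are about the same in the C1-C3 distance, the O9-C4 distance, the share of its change in bond order that C1-C3 has made and the share of its change in bond order that O9-C4 has made, all at the transition state. As for where on the path this point stands, the transition state is early in both members.

Where does the step end? The reaction energy in electronic energy between the minima at the two ends of the path at ωB97M-V/def2-TZVP//B3LYP-D3(BJ)/def2-SVP in the gas phase for the benzyl member, -41.1 kcal/mol, and that for the 4-bromophenyl member, -40.4 kcal/mol, are about the same.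

One more question: what do the barriers come to at the level of the geometries? There the benzyl member has a 17.2 kcal/mol barrier in electronic energy above the minimum at the reactant end of the path at B3LYP-D3(BJ)/def2-SVP in the gas phase for the benzyl member. The other member shows an 18.7 kcal/mol barrier in electronic energy above the minimum at the reactant end of the path at B3LYP-D3(BJ)/def2-SVP in the gas phase for the 4-bromophenyl member.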